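`O=[C:3](O)[NH2:8].C/[N:5]=[CH:2]/N`

Let's start with the ring of four atoms in which the bonds change at the saddle point: C2, N5, C3 and N8. You have the reaction as drawn here: `O=[C:3](O)[NH2:8].C/[N:5]=[CH:2]/N>>C[N:5]([C:3](=O)O)[CH:2](N)[NH2:8]`. A class here gathers steps in which the same bonds change; in this step two carbon-nitrogen bonds form, a carbon-nitrogen bond breaks and a carbon-nitrogen double bond becomes a single bond; its fellow members are steps that start from two molecules, from a public data set, recomputed here. The sorting looks at the changing bonds and at which of them share an atom, at nothing beyond in the molecules; the members hold up to 10 non-hydrogen atoms.

What are the two molecules? On the left you see carbamic acid, in which C3 carries a carbonyl oxygen, a hydroxyl group and the amino nitrogen N8. Its partner holds a carbon-nitrogen double bond, C2-N5: C2 bears one hydrogen and an amino group, and N5 bears a methyl group. Which atoms react in each molecule? You have two from each, C3 and N8 from the acid, C2 and N5 from its partner.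

Now, what happens at N8? C3-N8 breaks, and C2-N8 forms. And at N5? N5-C3 forms, and C2-N5 drops to a single bond.

What is new in the product? N5 now bears three carbons: the methyl carbon, C2 and C3. C2 now bears two amino groups, one of them holding N8, beside its hydrogen and N5. C3 now bears N5 in place of N8.

Both barriers count from the separated molecules, at B3LYP-D3(BJ)/def2-SVP in the gas phase, with geometries and harmonic frequencies of that level; in this class two molecules meet at the saddle point. At absolute zero the vibrations still hold energy, the zero-point energy; its change up to the saddle point corrects the electronic barrier. A correction of +1.6 kcal/mol leads from this step's barrier of 44.7 kcal/mol in electronic energy to 46.3 kcal/mol with zero-point energy. 102 steps counted for the class: a median correction of +1.2 kcal/mol, four in five between +0.1 kcal/mol and +1.9 kcal/mol; this step's correction lies inside that range. On a further step of the class add 1.2 kcal/mol to the electronic barrier and keep a margin of 1.1 kcal/mol: that held in at least four of five counted steps. On this step the rule predicts 45.9 kcal/mol, the calculation finds 46.3 kcal/mol, 0.4 kcal/mol away, inside the margin.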